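`FC(F)(F)[C:5]([CH:1]=[CH2:3])=[CH2:9].C/[CH:4]=[CH:8]/C#N`

The two reactions share one diene, `[CH2:3]=[CH:1][C:5](=[CH2:9])C(F)(F)F`, in which the trifluoromethyl group sits on C5, one of the two inner carbons. The termini C3 and C9 carry only hydrogens. The partner is a substituted propene with a methyl group on C4 and the varied group on C8: a cyano group in `C/[CH:4]=[CH:8]/C#N`, a nitro group in `C/[CH:4]=[CH:8]/[N+](=O)[O-]`. The changed group therefore stands directly on an atom that gains a bond. In each case C3-C4 forms and C9-C8 forms, and a six-membered carbocycle results, as in `FC(F)(F)[C:5]([CH:1]=[CH2:3])=[CH2:9].C/[CH:4]=[CH:8]/C#N>>C[C@H:4]1[CH2:3][CH:1]=[C:5](C(F)(F)F)[CH2:9][C@@H:8]1C#N`. In the ring as drawn, C3-C1 drops to a single bond, C5-C9 drops to a single bond, C4-C8 drops to a single bond, and C1-C5 rises to a double bond. The methyl-bearing carbon ends up beside C3, and the carbon with the varied group beside C9, which is the neighbour of the trifluoromethyl-bearing carbon. Both saddle points are exo, with the reacting atoms in a ring of six.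

From the structures alone, the forecaster reasoned that the trifluoromethyl group would drain the diene of electron density and weaken its match with either partner. The forecaster thought that the leading interaction would still run from the filled orbital of the diene to the empty orbital of the alkene. A nitro group was expected to pull electrons more strongly than a cyano group, by induction and by conjugation alike, and to bring the accepting orbital down further. The forecaster judged that the nitro group would pay no extra price for its size on the exo path. The forecaster therefore expected the nitro member to have the lower barrier, by a clear gap.

A word on convention: energies are given in electronic energy at ωB97M-V/def2-TZVP//B3LYP-D3(BJ)/def2-SVP in the gas phase, unless something else is named, and a barrier is counted from the separated molecules. The blind forecast that the nitro member would have the lower barrier holds: the barrier in electronic energy above the separated molecules at ωB97M-V/def2-TZVP//B3LYP-D3(BJ)/def2-SVP in the gas phase for the nitro member, 15.8 kcal/mol, is lower than that for the cyano member, 18.8 kcal/mol. From one member to the other, the barrier in electronic energy above the separated molecules at ωB97M-V/def2-TZVP//B3LYP-D3(BJ)/def2-SVP in the gas phase of the cyano member lies 3.0 kcal/mol above that of the nitro member. As to the size of that gap, the blind forecast of 3.5 kcal/mol for the gap by which the nitro member would lie below the other, both barriers taken in electronic energy above the separated molecules at ωB97M-V/def2-TZVP//B3LYP-D3(BJ)/def2-SVP in the gas phase, came out 0.5 kcal/mol too large, which counts as a hit.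

The varied group stands on C8. The bond to ask about next is C9-C8, set against its partner C3-C4 at each saddle point. In the optimised structure, C3-C4 at the transition state of the cyano member, 2.17 Å, is shorter than C9-C8, 2.35 Å. With the other group in place, C9-C8 at the transition state of the nitro member, 2.33 Å, is longer than C3-C4, 2.18 Å. For what concerns the progress of the bonds, by bond order is meant the Wiberg bond order in the IAO basis, at B3LYP-D3(BJ)/def2-SVP. Across the pair, the two members are about the same in the C3-C4 distance, the C9-C8 distance, the mean share of their change in bond order that the two forming bonds have made and the synchronicity, all at the transition state. On the position along the path, the transition state is early in both members.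

There remains where each step ends: the reaction energy in electronic energy between the separate, relaxed molecules of the two sides at ωB97M-V/def2-TZVP//B3LYP-D3(BJ)/def2-SVP in the gas phase for the cyano member, -48.4 kcal/mol, is higher than that for the nitro member, -51.6 kcal/mol. At the level of the geometries themselves, the barrier in electronic energy above the separated molecules at B3LYP-D3(BJ)/def2-SVP in the gas phase for the nitro member, 8.5 kcal/mol, is lower than that for the cyano member, 12.2 kcal/mol.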